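Start with the drawing. The reactant `O[C@H]1[CH2:1][C@H:2]2[O:5][C@@H]12` is a cyclobutane ring that shares one edge with an epoxide. C2 is one of the two shared carbons: it carries O5, the hydrogen H2, the other epoxide carbon and the methylene carbon C1. On the other side of C1 sits the carbon that bears the hydroxyl group, and that carbon is joined to the second epoxide carbon, which closes the four-membered ring. In the product `[CH3:1][C@H](O)[C@H]1[C-:2]=[O+:5]1` the four-membered ring is gone. C1-C2 breaks, C2-H2 breaks and C1-H2 forms, so C1 ends as a methyl group on the alcohol carbon. C2 stays in the three-membered ring with O5 but has only two neighbours left, and the drawing gives it a negative formal charge next to a positive one on O5, with C2-O5 now drawn as a double bond.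

What would one make of this from the structures alone? The forecaster reasoned that the step is the reverse of a carbene inserting into a carbon-hydrogen bond. Such insertions were thought to cost almost nothing and to release a lot of energy, so the forward step should be a long climb with the barrier close to the overall energy rise. The forecaster argued that opening the small ring and help from O5 would pay back only part of the price of giving up a carbon-carbon bond. It reasoned from the long climb that the transition state would be late. The forecaster pictured the ring bond from C1 to C2 as largely gone by the time H2 moves, and it expected a path over one saddle point but in two recognisable stages.

Now to the computed path. Two conventions are needed: energies are given in electronic energy at B3LYP-D3(BJ)/def2-SVP in the gas phase, unless something else is named, and a barrier is counted from the minimum at the reactant end of the path. Also, the charges are IAO charges and the bond orders are of Wiberg's kind, in the IAO basis.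

The place to look on the way up is the triangle of C1, C2 and H2, where the ring bond and both bonds to hydrogen can be followed side by side: 24% into the stretch of the path in which the bonds change, the electronic energy at B3LYP-D3(BJ)/def2-SVP in the gas phase stands at 65.3 kcal/mol above the minimum at the reactant end of the path; C1-H2 is 1.99 Å long (bond order 0.05), C2-H2 is 1.10 Å long (0.87), C1-C2 is 2.13 Å long (0.76).

The top of the hill is next. The calculation finds a barrier of 67.6 kcal/mol in electronic energy above the minimum at the reactant end of the path at B3LYP-D3(BJ)/def2-SVP in the gas phase. A single-point energy on the same geometry gives a barrier of 72.4 kcal/mol in electronic energy above the minimum at the reactant end of the path at ωB97M-V/def2-TZVP//B3LYP-D3(BJ)/def2-SVP in the gas phase. On the height, the blind forecast of 68.0 kcal/mol for the barrier in electronic energy above the minimum at the reactant end of the path at B3LYP-D3(BJ)/def2-SVP in the gas phase lies 0.4 kcal/mol over the calculated value and counts as a hit.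

Where on the path does that summit stand? The transition state comes at 34% of the stretch of the path in which the bonds change. As to its position, the blind forecast that the transition state would be late does not hold: judged by how far the bond changes have come, the transition state is early.

How do the three bonds share out the work? For the ring bond, C1-C2 reaches half of its change at 47% of the stretch of the path in which the bonds change. For the two bonds to hydrogen, C2-H2 reaches half of its change at 50% of that stretch, and C1-H2 reaches half of its change at 51% of that stretch. Concerning the sequence: the blind forecast that C1-C2 would change before C1-H2 along the path stays open: the calculation does not settle it. The forecast that the path would run in two stages does not hold: the path has a single stage.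

What remains is the product end, where the thing to check is whether H2 sits on the new methyl carbon and how distant C2 has become from both C1 and H2: 97% into the stretch of the path in which the bonds change, the electronic energy at B3LYP-D3(BJ)/def2-SVP in the gas phase stands at 36.9 kcal/mol above the minimum at the reactant end of the path; C1-H2 is 1.10 Å long (bond order 0.90), C2-H2 is 1.97 Å long (0.05), C1-C2 is 2.56 Å long (0.06). At this level, the barrier lies further above the overall energy rise than the forecaster expected.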